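`[CH:5]#[N+:7][S-:4].C[C:8](C)=[CH:2]c1ccoc1>>C[C:8]1(C)[CH:5]=[N:7][S:4][C@H:2]1c1ccoc1`

`[CH:5]#[N+:7][S-:4].C[C:8](C)=[CH:2]CC#N>>C[C:8]1(C)[CH:5]=[N:7][S:4][C@@H:2]1CC#N`

The two reactions drawn here belong to one class: read from left to right, each is a 1,3-dipolar cycloaddition of a nitrile sulfide to an alkene.

Single change between the two: the group on C2, a 3-furyl ring in the 3-furyl member and a cyanomethyl group in the cyanomethyl member. The rest of each reactant pair is identical. Both members use the same nitrile sulfide: C5 carries one hydrogen and is triply bonded to N7, N7 carries the formal plus charge, and S4, bonded to N7, carries the formal minus charge. The alkene partner has its double bond between C8 and C2; C8 carries two methyl groups, C2 one hydrogen and the varied group. Two bonds form, C5-C8 and S4-C2, and no bond breaks as drawn. C5-N7 drops to a double bond, and C8-C2 drops to a single bond. The varied group sits directly on C2, an atom that gains a bond. Its attachment point is a ring carbon in the 3-furyl member and a methylene carbon, bearing the cyano group, in the cyanomethyl member. Each product is a five-membered ring running S4, N7, C5, C8, C2, with the double bond between C5 and N7. C8 keeps both methyl groups, and C2 holds the varied group and is drawn as a stereocentre.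

The zero of both barriers is the separated molecules; a gap is called only where it is larger than 1.0 kcal/mol; each structure is the one optimised in the gas phase, with the solvent model added by a single-point calculation; the numbers compared are electronic energies at B3LYP-D3(BJ)/def2-SVP.

The barriers in the gas phase are 7.0 kcal/mol for the 3-furyl member and 5.8 kcal/mol for the cyanomethyl member; the gap is 1.2 kcal/mol, and the lower barrier is the cyanomethyl member's.

In a conductor-like polarizable continuum model of toluene the barrier is 8.1 kcal/mol for the 3-furyl member and 7.4 kcal/mol for the cyanomethyl member; with 0.7 kcal/mol between the two, the barriers are too close to call.

From the gas phase to the conductor-like model of toluene the 3-furyl member's barrier moves by +1.1 kcal/mol and the cyanomethyl member's by +1.6 kcal/mol; the cyanomethyl member's barrier less the 3-furyl member's makes a gap of -1.2 kcal/mol before the change and of -0.7 kcal/mol after, a move of 0.5 kcal/mol.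

Among 522 counted pairs that 364 reactions of the class form, a gap moves by 0.3 kcal/mol in the median where a barrier moves by 1.5 kcal/mol (sizes alone), and by 0.6 kcal/mol or less in eight pairs of ten; counted over the 284 pairs whose gap is called in the gas phase: the same order in the conductor-like model of toluene in 258, the other order in none, too close to call in 26; this pair is among those counted.

Turning to a further pair of the class, the gap in the conductor-like model of toluene is estimated as the gap in the gas phase, plus or minus 0.6 kcal/mol in eight cases of ten; a barrier by itself moves by 1.5 kcal/mol in the median, at least twice as far as a gap (0.3 kcal/mol); these numbers leave aside how near the continuum model comes to the truth.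

For this pair the gap's move is 0.5 kcal/mol: within the 0.6 kcal/mol that covers eight cases of ten; the cyanomethyl member has the lower barrier in the gas phase; in the conductor-like model of toluene the two are too close to call.

How often such an estimate holds was counted on some computed cases of the class; for further cases it may hold less often.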